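What barrier and what transition state belong to the step `CC[C:5]#[N+:4][O-:3].C/[CH:2]=[CH:8]/C(F)(F)F>>CC[C:5]1=[N:4][O:3][C@H:2](C)[C@H:8]1C(F)(F)F`?

The forecaster could see the two structures, the bonds that change, the level and the medium, and it saw no number of the calculation.

The step drawn here, read from left to right, is a 1,3-dipolar cycloaddition of a nitrile oxide to an alkene.

Partner A is `CC[C:5]#[N+:4][O-:3]`, which bears O3, N4 and C5, and partner B is `C/[CH:2]=[CH:8]/C(F)(F)F`, which bears C2 and C8.

In partner A, C5 carries the ethyl group and is triply bonded to N4, which bears a formal positive charge, while O3 bears a formal negative one. In partner B, C2 carries a methyl group, C8 carries the trifluoromethyl group, and a double bond joins the two. Two bonds form, C5-C8 and O3-C2, and C8-C2 drops to a single bond. The drawn product is a ring of five atoms, C5, N4, O3, C2 and C8, with a double bond between C5 and N4.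

The forecaster reasoned that the trifluoromethyl group would lower the orbital energies of the alkene and help the reaction somewhat. It expected the substituents on both alkene carbons and the ethyl group on C5 to add a cost. From these two effects the forecaster inferred a figure for the barrier above the complex of the two partners. The forecaster mistook the carbon end of the dipole for the more nucleophilic one, which in a nitrile oxide is the oxygen end. It expected C5-C8 to be further developed than O3-C2 at the transition state, and it guessed a distance for each, with C5-C8 the shorter. The forecaster judged that partial bond formation would make the transition state central.

Now the calculation, with the geometry taken up before the energy. The path has a single stage.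

On the carbon side, the optimised saddle point has C5-C8 measuring 2.25 Å at the transition state. The forecast of 2.20 Å for C5-C8 proved 0.05 Å too short, which counts as a hit.

On the oxygen side, the same structure has O3-C2 measuring 2.24 Å. The forecast of 2.45 Å for O3-C2 proved 0.21 Å too long.

For scale, the finished ring has C5-C8 measuring 1.52 Å at the product end of the path and O3-C2 measuring 1.45 Å.

The next measure is the bonding itself. The charges are IAO charges and the bond orders are of Wiberg's kind, in the IAO basis, at B3LYP-D3(BJ)/def2-SVP. The two new bonds stand at a bond order of 0.28 for C5-C8 at the transition state and a bond order of 0.25 for O3-C2. The bonds inherited from the partners show a bond order of 2.13 for C5-N4, a bond order of 1.58 for C8-C2 and a bond order of 1.38 for N4-O3. C5-C8 has covered 29% of the way to its product bond order, and O3-C2 has covered 27% of the way to its product bond order. The two forming bonds have made 28% of their change in bond order on average. On the position of the saddle point along the path, the blind forecast that the transition state would be central does not hold: the saddle point is early.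

The energy of the step comes next. Unless the sentence names something else, read every energy as free energy (harmonic, 1 M) at PBE0-D3(BJ)/def2-TZVP on geometries from B3LYP-D3(BJ)/def2-SVP in the gas phase and every barrier as measured from the complex of the two partners. Each partner has to change its shape on the way to the saddle point, and the electronic distortion energy of partner B at B3LYP-D3(BJ)/def2-SVP in the gas phase, 6.8 kcal/mol, is smaller than that of partner A, 18.1 kcal/mol.

Across the whole step the calculation places a reaction energy of -33.6 kcal/mol in free energy (harmonic, 1 M) between the minima at the two ends of the path at PBE0-D3(BJ)/def2-TZVP//B3LYP-D3(BJ)/def2-SVP in the gas phase.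

The last question is the height of the barrier itself. With the saddle point and the minima on both sides kept as optimised at B3LYP-D3(BJ)/def2-SVP, the barrier in free energy (harmonic, 1 M) above the complex of the two partners in the gas phase comes to 19.0 kcal/mol at B3LYP-D3(BJ)/def2-SVP, 20.9 kcal/mol at B3LYP/6-31G(d), 22.4 kcal/mol at ωB97X-D/6-311+G(d,p), 21.7 kcal/mol at ωB97X-D/def2-SVP and 19.5 kcal/mol at PBE0-D3(BJ)/def2-TZVP. The blind forecast of 18.0 kcal/mol for the barrier in free energy (harmonic, 1 M) above the complex of the two partners at PBE0-D3(BJ)/def2-TZVP//B3LYP-D3(BJ)/def2-SVP in the gas phase proved 1.5 kcal/mol too low, which counts as a hit.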